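What does it do to a nitrile-to-isonitrile shift when one group on the migrating carbon is changed from hydroxymethyl to ethyl? Let us put both reactions on the board. Here is `C[C:5](C)(CO)[C:9]#[N:4]>>C[C:5](C)(CO)[N+:4]#[C-:9]` for the hydroxymethyl member, and `CC[C:5](C)(C)[C:9]#[N:4]>>CC[C:5](C)(C)[N+:4]#[C-:9]` for the ethyl member.

In both, C5 is a quaternary carbon that carries two methyl groups, the cyano group and the one group that we vary. The cyano group turns round on C5: C5-C9 breaks, C5-N4 forms, and the three reacting atoms C5, C9 and N4 make up a three-membered ring at the saddle point. The varied group sits directly on C5, the atom that takes part in both bond changes. The change itself is one atom further out: a methylene group is attached to C5 in both members, and what it carries is a hydroxyl group in one and a methyl group in the other.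

We have three questions. How high is the climb in each member? How long are the two changing bonds at each transition state? Where does the step end?

A word on our conventions for the energies: barriers are counted from the minimum at the reactant end of the path; unless something else is named they are given in electronic energy, in the gas phase, at ωB97M-V/def2-TZVP//B3LYP-D3(BJ)/def2-SVP. For the climb, the calculation gives that the barrier in electronic energy above the minimum at the reactant end of the path at ωB97M-V/def2-TZVP//B3LYP-D3(BJ)/def2-SVP in the gas phase of the ethyl member and that of the hydroxymethyl member lie 0.5 kcal/mol apart, which counts as about the same.

Now the transition states. C5 has to let go of C9, and we ask about that bond at the outset. The calculation finds that C5-C9 at the transition state of the hydroxymethyl member, 1.92 Å, is shorter than that bond at the transition state of the ethyl member, 1.96 Å. Then the bond to nitrogen: here C5-N4 at the transition state of the hydroxymethyl member, 1.98 Å, is shorter than that bond at the transition state of the ethyl member, 2.02 Å.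

How far have the bonds changed, and how evenly? For this we need a measure, and the bond orders are of Wiberg's kind, in the IAO basis, at B3LYP-D3(BJ)/def2-SVP. By that measure the two members are about the same in the mean share of their change in bond order that the two forming and breaking bonds have made and the synchronicity, all at the transition state. As to where the saddle point lies along the path, the transition state is central in both members.

That leaves the end of the step, the isonitriles `[C-]#[N+]C(C)(C)CO` and `[C-]#[N+]C(C)(C)CC`. The calculation gives that the reaction energy in electronic energy between the minima at the two ends of the path at ωB97M-V/def2-TZVP//B3LYP-D3(BJ)/def2-SVP in the gas phase for the hydroxymethyl member, 17.7 kcal/mol, and that for the ethyl member, 17.7 kcal/mol, are about the same.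

We can also look at the climb on the surface where the geometries were found. There the calculation gives a barrier of 62.7 kcal/mol in electronic energy above the minimum at the reactant end of the path at B3LYP-D3(BJ)/def2-SVP in the gas phase for the hydroxymethyl member. Beside it stands a barrier of 62.8 kcal/mol in electronic energy above the minimum at the reactant end of the path at B3LYP-D3(BJ)/def2-SVP in the gas phase for the ethyl member.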